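`c1ccc(CC[C:4](c2nc3ncccc3o2)=[O:2])cc1.[RuH2:1]<-1<-2(<-[C-]#[O+])<-[P](C(C)C)(CC[NH:5]1CC[P]2(C(C)C)C(C)C)C(C)C`

The phenylethyl group and the fused oxazolopyridine stay on C4 on both sides of the step, and Ru1 keeps its other hydride throughout. The change itself is drawn here: `c1ccc(CC[C:4](c2nc3ncccc3o2)=[O:2])cc1.[RuH2:1]<-1<-2(<-[C-]#[O+])<-[P](C(C)C)(CC[NH:5]1CC[P]2(C(C)C)C(C)C)C(C)C>>c1ccc(CC[C@H:4](c2nc3ncccc3o2)[O-:2])cc1.[RuH+:1]<-1<-2(<-[P](CC[NH:5]1CC[P]2(C(C)C)C(C)C)(C(C)C)C(C)C)<-[C-]#[O+]`. The step is the shift of a hydride from a pincer complex of ruthenium to a carbonyl group, as far as the ion pair. An arrow in the drawing is a bond whose two electrons come from the ligand. A neural network potential named OrbMol v2 supplied both energies and geometries. The ligands of Ru1 at the start include carbon monoxide and an amine pincer with two diisopropylphosphino arms. C4 begins as a ketone carbon bonded to O2, and in the drawn end form it carries O2 as an alkoxide while Ru1 bears a positive charge. By the drawing, C4-H1 forms, and Ru1-H1 breaks. On the pincer, the amine nitrogen N5 carries H5.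

The drawing leaves several questions open. Do the partners meet before H1 moves? How far has H1 travelled at the saddle point? Does H5 reach O2? Does any contact survive between H1 and Ru1, and do the charged partners separate? What does the passage cost in energy?

The two molecules make up a single complex at the start. No bond lengths are given for the start and the end, as too few were checked. The hydrogen in flight comes first at the saddle point. At the transition state C4-H1 measures 1.66 Å, and Ru1-H1 is 1.79 Å in the transition structure. The carbonyl group and its contact with the amine hydrogen follow. O2-C4 comes to 1.25 Å in the transition state, and at the transition state O2···H5 measures 1.73 Å. The pincer nitrogen supplies its own pair of distances. N5-H5 stands at 1.03 Å in the transition structure, and at the saddle point Ru1-N5 is 2.18 Å. Angles at both hydrogens complete the picture. At the transition state the angle Ru1-H1-C4 comes to 146°, and at the saddle point the angle N5-H5-O2 comes to 164°. The last two shape questions find their answers in the final form. At the end H1 still bridges to Ru1, a contact that is not drawn. At the end H5 is still on N5 and holds O2, and the two ions lie together as a pair.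

OrbMol v2 approximates ωB97M-V/def2-TZVPD; a small network trained at this level on like steps corrected its electronic energies. Zero-point energy is not part of the electronic energies, and a hydrogen moves in this step. Counting starts at the first minimum, in gas-phase electronic energy. The complex faces a climb of 3.8 kcal/mol to the saddle point. Just one starting conformer and arrangement of the partners was followed. Counted from the start, the final form is 3.6 kcal/mol lower, and the ion pair has an activation barrier of 7.4 kcal/mol for the way back.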